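When one molecule hands over a hydrogen from boron and a hydrogen from nitrogen to a carbonyl group, how far has each of them travelled at the saddle point? The step as drawn is `COC(=O)C[NH2+:6][BH3-:8].FC[CH:7]=[O:1]>>COC(=O)C[NH:6][BH2:8].FC[CH2:7][OH:1]`. The step drawn here, read from left to right, is a transfer of two hydrogens from an amine borane to a carbonyl group. Here, partner A is `[BH3-:8][NH2+:6]CC(=O)OC`, which bears H8, N6, B8 and H6, and partner B is `[O:1]=[CH:7]CF`, which bears O1 and C7.

In partner A, N6 carries a formal positive charge and B8 a formal negative one. N6 bears H6 and a methylene group that leads on to the ester group, while B8 bears H8 and two further hydrogens. In partner B, C7 is the carbonyl carbon, double-bonded to O1 and joined to a methylene group that bears fluorine. Reading the two sides against each other, H8 passes from B8 to C7, and H6 passes from N6 to O1. H6-O1 and H8-C7 form; H6-N6 and B8-H8 break; C7-O1 drops to a single bond. Three questions are open. Does all of this happen in a single passage? Does the hydrogen on boron travel further than the one on nitrogen? Which partner gives up charge?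

On the first question, the path runs in one stage. The saddle point shows lengths of 1.39 Å for H6-O1 and 1.40 Å for H8-C7 and 1.13 Å for H6-N6 and 1.37 Å for B8-H8 at the transition state. The two bonds that break start the path with an H6-N6 distance of 1.03 Å at the reactant end of the path and a B8-H8 distance of 1.23 Å. The two bonds that form end it with an H6-O1 distance of 0.97 Å at the product end of the path and an H8-C7 distance of 1.11 Å.

Distances alone leave the progress of each bond open, and bond orders are the measure for it: bond orders are Wiberg bond orders in the IAO basis and charges are IAO charges, at B3LYP-D3(BJ)/def2-SVP. On the oxygen side, H6-O1 has covered 26% of the way to its product bond order at the transition state, and H8-C7 has covered 44% of the way to its product bond order. On the side of partner A, H6-N6 has covered 26% of the way to its product bond order, and B8-H8 has covered 47% of the way to its product bond order. For the hydrogen on boron against the one on nitrogen, B8-H8 is further along than H6-N6 at the transition state. Each hydrogen can also be followed across its own pair of bonds: at the transition state, B8-H8 and H8-C7 are about equally far along, and at the transition state, H6-O1 and H6-N6 are about equally far along. Over the whole set, the four forming and breaking bonds have made 36% of their change in bond order on average at the transition state, and this is an early transition state.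

Now the charge. Partner A has given up 0.28 e of charge at the transition state, and partner B has taken up 0.28 e of charge at the transition state. The carbonyl oxygen O1 shows a charge of -0.38 e on O1 at the reactant end of the path and a charge of -0.55 e on O1 at the transition state. Among the frontier orbitals, the gap from the HOMO of partner A to the LUMO of partner B at B3LYP-D3(BJ)/def2-SVP, 6.1 eV, is smaller than the gap from the HOMO of partner B to the LUMO of partner A at B3LYP-D3(BJ)/def2-SVP, 6.9 eV.

How high is the barrier? For the energies, the level is ωB97X-D/def2-SVP//B3LYP-D3(BJ)/def2-SVP in the gas phase, the energies are given in enthalpy and a barrier is counted from the separated molecules, unless something else is named. The calculation gives a barrier that comes to -1.7 kcal/mol above the separated molecules, in enthalpy at ωB97X-D/def2-SVP//B3LYP-D3(BJ)/def2-SVP in the gas phase. Next comes a barrier that comes to 9.0 kcal/mol above the complex of the two partners, in enthalpy at ωB97X-D/def2-SVP//B3LYP-D3(BJ)/def2-SVP in the gas phase. The depth of the complex is no sharp number here: in a double-zeta basis close partners borrow each other's basis functions, and that lowers both the complex and the transition state by a few kcal/mol against the separated molecules. The separated molecules first bind to a complex that lies 10.7 kcal/mol below them; the saddle point lies above that complex and below the separated molecules: hence the minus sign.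

Where does the step end? Its balance is a reaction energy that comes to -23.7 kcal/mol between the separate, relaxed molecules of the two sides, in enthalpy at ωB97X-D/def2-SVP//B3LYP-D3(BJ)/def2-SVP in the gas phase.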